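`COC(=O)[C:7](C)=[N+:9]=[N-:8].CC[C:3](C)=[S:5]`

Two bonds have to be made, C7-S5 and N8-C3, and I write the step down at once: `COC(=O)[C:7](C)=[N+:9]=[N-:8].CC[C:3](C)=[S:5]>>CC[C@@:3]1(C)[N:8]=[N:9][C@:7](C)(C(=O)OC)[S:5]1`. No bond is drawn as breaking outright. S5-C3 drops to a single bond. C7-N9 drops to a single bond as well. The step drawn here, read from left to right, is a 1,3-dipolar cycloaddition of a diazo compound to a thiocarbonyl group.

I go through the partners atom by atom. The diazo compound is `COC(=O)[C:7](C)=[N+:9]=[N-:8]`. C7 carries a methyl group and the ester group, N9 is the middle nitrogen with the formal plus charge, and N8 is the end nitrogen with the formal minus charge. The thiocarbonyl partner is `CC[C:3](C)=[S:5]`. C3 carries a methyl group and an ethyl group, and S5 is double-bonded to C3.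

Now I join the ends. C7 gets S5 as a new neighbour, and C3 gets N8. N9 stays bonded to C7 and to N8. The ester group stays on C7, and the ethyl group stays on C3. The product is `CC[C@@:3]1(C)[N:8]=[N:9][C@:7](C)(C(=O)OC)[S:5]1`, and it holds a five-membered ring. Three of its atoms come from the diazo compound, C7, N9 and N8, and two come from the thiocarbonyl partner, C3 and S5. Inside that ring N8 and N9 carry a double bond, C7 and C3 each have four neighbours, and S5 links the two. The formal charges are gone.

The structures are done, so I turn to the path. The level is B3LYP-D3(BJ)/def2-SVP in the gas phase, the energies are given in electronic energy and a barrier is counted from the complex of the two partners, unless something else is named. By bond order is meant the Wiberg bond order in the IAO basis.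

I take C7-S5 and N8-C3 as my two gauges. Once 3% of the stretch of the path in which the bonds change lies behind, the electronic energy at B3LYP-D3(BJ)/def2-SVP in the gas phase has come to 3.9 kcal/mol above the complex of the two partners; C7-S5 measures 2.85 Å (bond order 0.05), N8-C3 measures 2.63 Å (0.06).

Where does the transition state lie? The transition state is reached at 45% of the stretch of the path in which the bonds change. How high is it? The calculation gives a barrier of 10.5 kcal/mol at B3LYP-D3(BJ)/def2-SVP in the gas phase, in electronic energy, above the complex of the two partners. Beside it, the calculation has a barrier of 12.0 kcal/mol at ωB97M-V/def2-TZVP//B3LYP-D3(BJ)/def2-SVP in the gas phase, in electronic energy, above the complex of the two partners. How far have the two forming bonds come at that point? The two forming bonds have made 34% of their change in bond order at the transition state, on average: by that measure (under 40% early, over 60% late) it is early; where it lies on the way, in per cent of the stretch, is another measure. The path runs in one stage.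

I check C7-S5 and N8-C3 once more. Once 75% of the stretch of the path in which the bonds change lies behind, the electronic energy at B3LYP-D3(BJ)/def2-SVP in the gas phase has come to 0.6 kcal/mol above the complex of the two partners; C7-S5 measures 2.20 Å (bond order 0.68), N8-C3 measures 1.76 Å (0.75).

At 75% of that stretch the path is not yet at its end: the energy there lies 17.7 kcal/mol above the minimum at the product end of the path. The calculation finds a reaction energy of -17.1 kcal/mol at B3LYP-D3(BJ)/def2-SVP in the gas phase, in electronic energy, between the minima at the two ends of the path. This step's reaction energy is better taken from ωB97M-V/def2-TZVP, which on the same geometries gives -25.4 kcal/mol.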